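Which bonds have to be made and which broken in `Cl[C:1]#[N+:4][O-:8].COC(=O)[C:9](Cl)=[CH2:7]>>COC(=O)[C@:9]1(Cl)[O:8][N:4]=[C:1](Cl)[CH2:7]1`? Two bonds form, C1-C7 and O8-C9, and every atom on the left reappears on the right. What do you see in the left-hand partner? A chain that runs from chlorine through C1 and N4 to O8. C1 is tied to N4 by a triple bond, N4 carries a formal plus charge, and O8 carries a formal minus charge with N4 as its one neighbour. And the other partner? C7 is the bare methylene end of a double bond, and C9, at the far end of that double bond, carries a chlorine and the methyl ester group. Now look at the ends: C1 meets C7, and O8 meets C9. Walk round the product from C1 through N4, O8, C9 and C7 and you arrive back at C1, so a five-membered ring closes.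

What becomes of the old multiple bonds? C1-N4 drops to a double bond, and C7-C9 drops to a single bond. O8-N4 is drawn as a single bond on both sides of the arrow. You will find no pair of atoms that is bonded on the left and stands apart on the right, and the formal charges on N4 and O8 are gone in the product. C1 keeps its chlorine and now has three neighbours. C9 now bears four different groups: chlorine, the ester group, O8 and C7, so it is a stereocentre, and the product is drawn as one configuration. At the saddle point the reacting atoms form a ring of five atoms, and the ester carbonyl group is s-cis to the reacting C7-C9 double bond. How high is that saddle point?

Each number in a solvent rests on single points at the gas-phase geometries, in electronic energy at B3LYP-D3(BJ)/def2-SVP, and is set against the gas phase; the barrier is counted from the complex of the two partners; up to 0.5 kcal/mol counts as about the same. For this step the calculation gives a barrier of 8.8 kcal/mol in the gas phase. Acetonitrile lowers the barrier by 0.6 kcal/mol in the conductor-like model and lowers it by 1.4 kcal/mol in SMD. Toluene lowers the barrier by 0.3 kcal/mol in the conductor-like model and lowers it by 0.8 kcal/mol in SMD: the first counts as about the same as in the gas phase. Acetonitrile and toluene leave the barrier about where the other does, 0.3 kcal/mol apart, both in the conductor-like model. The charges are IAO charges. The labelled atoms are C1, N4 and O8 of the chain and C7 and C9 of the other partner: C1-C7 and O8-C9 are the new bonds, C1-N4 drops to a double bond, and C7-C9 drops to a single bond. The labelled atoms bear 0.17 e less charge, whatever its sign, at the transition state than at the reactant end of the path. Of every 100 steps computed alike whose labelled atoms bear over 0.10 e less charge, signs aside, at the transition state, acetonitrile in the conductor-like model lowers the barrier in 31, leaves it about the same in 36 and raises it in 33: this step is one of the 31 with the lower barrier; in SMD acetonitrile lowers this step's barrier.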